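Which bonds change in `F[C@:7]1(CC2CCC2)[N:8]=[N:6]1>>F[C:7]CC1CCC1.[N:8]#[N:6]`, which molecules stand on each side, and what does the calculation give for this step?

C7-N8 and C7-N6 have to break, and no new bond is made. The step drawn here, read from left to right, is a loss of dinitrogen from a diazirine to a carbene. The reactant holds a three-membered ring of C7, N8 and N6, with a double bond between N8 and N6. C7 is the one carbon of that ring; it bears a fluorine atom and a methylene group, and the methylene group is joined to a cyclobutane ring. On the product side stand two separate molecules. One is dinitrogen, made of N8 and N6, with the N8-N6 bond drawn as a triple bond. The other is the carbene, in which C7 carries two bonds, one to fluorine and one to the methylene carbon, and no hydrogen.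

All energies are electronic energies in the gas phase; both levels are run on one set of geometries, from B3LYP-D3(BJ)/def2-SVP; by reaction energy is meant the difference between the separate, relaxed molecules of the two sides. For this step the calculation gives a reaction energy of 11.6 kcal/mol at B3LYP/def2-SVP and of 14.3 kcal/mol at B3LYP-D3(BJ)/def2-SVP: the reaction energy shifts by +2.7 kcal/mol. For this class (107 counted steps), the shift has its median at +3.3 kcal/mol; +2.5 kcal/mol to +4.5 kcal/mol holds eight of ten; among those counted, this step lies inside that span. Given a further step of the class, the reaction energy at B3LYP-D3(BJ)/def2-SVP is estimated as the one at B3LYP/def2-SVP plus 3.3 kcal/mol, with a margin of 1.2 kcal/mol, that span's farthest reach from its median; such a margin covers the move from one level to the other and says nothing of the error left at the second. On this step: 11.6 kcal/mol plus 3.3 kcal/mol gives 14.9 kcal/mol, where B3LYP-D3(BJ)/def2-SVP gives 14.3 kcal/mol, 0.6 kcal/mol away, inside the margin. B3LYP-D3(BJ)/def2-SVP puts this step's reaction energy too high: on the same geometries ωB97M-V/def2-TZVP gives +8.1 kcal/mol.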